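Bonds to make in `C/[CH:6]=[CH:2]/[CH:9]=[CH:3]/C.CC(=O)[C:7]#[C:1]C(F)(F)F>>CC(=O)[C:7]1=[C:1](C(F)(F)F)[C@H:3](C)[CH:9]=[CH:2][C@@H:6]1C`: C6-C7 and C3-C1. No bond breaks outright in the drawing; the rest of the work is a reshuffling of bond orders along the chain and the alkyne.

Reading the left side first: C6, C2, C9 and C3 make up the diene chain, and its two ends, C6 and C3, each carry a methyl group. C7 and C1 are the alkyne carbons. C7 carries the acetyl group, C1 the trifluoromethyl group. So C6 bonds to the acetyl-bearing carbon and C3 to the trifluoromethyl-bearing carbon. Atom by atom, the product ring runs C7, C1, C3, C9, C2, C6 and back to C7, which makes a six-membered carbon ring. C6-C2 and C9-C3 drop to single bonds. C2-C9 rises to a double bond. C7-C1 is drawn triple on the left and double on the right, inside the new ring. C3 and C6 are drawn as stereocentres in the product.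

The saddle point, where the reacting atoms form a ring of six atoms, and the minima on both sides were optimised at B3LYP-D3(BJ)/def2-SVP in gas phase. Every other level here is a single point on those geometries.

As drawn, from left to right, this step is a Diels-Alder reaction with an alkyne as the dienophile. Turning an acyl group about its bond to the alkyne carbon can give more than one saddle point, and only one of them is given here, so its barrier is not shown to be the lowest; in a check of twelve reactions of ester and ketone alkynes (b3lyp-d3bj with def2-svp, three starts each, one group turned) two or three were found, the next about as high as the lowest on ten.

Questions to keep in view: how high is this saddle point over the separated molecules at each level? What is the reaction energy at each? And by how much does each single-point barrier differ from the one at the geometry's own level?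

For the energies, unless the sentence names something else, read every energy as electronic energy at B3LYP-D3(BJ)/def2-SVP in the gas phase and every barrier as measured from the separated molecules. Start from the geometry's own level, where the calculation has a 5.7 kcal/mol barrier at B3LYP-D3(BJ)/def2-SVP in the gas phase, in electronic energy, above the separated molecules. Now the single points on those same structures. The first of them returns a 17.0 kcal/mol barrier at B3LYP/6-31G(d)//B3LYP-D3(BJ)/def2-SVP in the gas phase, in electronic energy, above the separated molecules. Next in line stands a 12.0 kcal/mol barrier at ωB97X-D/6-311+G(d,p)//B3LYP-D3(BJ)/def2-SVP in the gas phase, in electronic energy, above the separated molecules. Keeping that functional and taking the other basis set, the saddle point comes out with a 14.8 kcal/mol barrier at ωB97X-D/def2-TZVP//B3LYP-D3(BJ)/def2-SVP in the gas phase, in electronic energy, above the separated molecules.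

Now the product side of the path, in the same sequence of levels. The geometry's own level returns a reaction energy of -67.4 kcal/mol at B3LYP-D3(BJ)/def2-SVP in the gas phase, in electronic energy, between the separate, relaxed molecules of the two sides. The first single point gives a reaction energy of -54.7 kcal/mol at B3LYP/6-31G(d)//B3LYP-D3(BJ)/def2-SVP in the gas phase, in electronic energy, between the separate, relaxed molecules of the two sides. Next stands a reaction energy of -68.1 kcal/mol at ωB97X-D/6-311+G(d,p)//B3LYP-D3(BJ)/def2-SVP in the gas phase, in electronic energy, between the separate, relaxed molecules of the two sides. The final entry is a reaction energy of -64.8 kcal/mol at ωB97X-D/def2-TZVP//B3LYP-D3(BJ)/def2-SVP in the gas phase, in electronic energy, between the separate, relaxed molecules of the two sides.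

Back to the saddle point, with each single point set against the geometry's own level, one at a time. For the first, going from B3LYP-D3(BJ)/def2-SVP to B3LYP/6-31G(d)//B3LYP-D3(BJ)/def2-SVP, in electronic energy in the gas phase, raises the barrier, counted from the separated molecules, by 11.3 kcal/mol. For the second, going from B3LYP-D3(BJ)/def2-SVP to ωB97X-D/6-311+G(d,p)//B3LYP-D3(BJ)/def2-SVP, in electronic energy in the gas phase, raises the barrier, counted from the separated molecules, by 6.3 kcal/mol. For the third, going from B3LYP-D3(BJ)/def2-SVP to ωB97X-D/def2-TZVP//B3LYP-D3(BJ)/def2-SVP, in electronic energy in the gas phase, raises the barrier, counted from the separated molecules, by 9.1 kcal/mol.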